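How high is the barrier of this step, and how far does the number differ from level to level?

Begin with the ring in which the bonds change, and read it off the reaction as drawn: `FC(F)(F)[C:3]([O:8][C@@H:1](c1ccccn1)[CH:7]=[CH2:6])=[NH:2]>>FC(F)(F)[C:3](=[O:8])[NH:2][CH2:6]/[CH:7]=[CH:1]\c1ccccn1`. At the saddle point the reacting atoms N2, C3, O8, C1, C7 and C6 form a ring of six atoms, in the shape called a chair. In the reactant the same atoms make an open chain. N2 is doubly bonded to C3, which carries the trifluoromethyl group and is joined through O8 to C1. C1 carries the pyridine ring and is joined to C7, which is doubly bonded to the methylene end C6. On the way to the product, N2-C6 is the new bond and O8-C1 is lost. C3-O8 rises to a double bond and N2-C3 drops to a single bond, while C1-C7 rises to a double bond and C7-C6 drops to a single bond.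

The step drawn here, read from left to right, is a [3,3]-sigmatropic rearrangement of an allylic imidate to an amide (the Overman type).

Two questions stay open. How high does the saddle point stand above the reactant? And where does the product lie against the reactant?

Here the level is B3LYP-D3(BJ)/def2-SVP in the gas phase, energies are told in electronic energy and a barrier is measured from the reactant at its lowest located minimum, save where something else is named. The saddle point and the minima on both sides were optimised at B3LYP-D3(BJ)/def2-SVP, and every other level here is a single point on those geometries. For the climb, the calculation finds a 28.2 kcal/mol barrier above the reactant at its lowest located minimum, in electronic energy at B3LYP-D3(BJ)/def2-SVP in the gas phase. At the product end stands a reaction energy of -26.6 kcal/mol between the reactant and the product, each at its lowest located minimum, in electronic energy at B3LYP-D3(BJ)/def2-SVP in the gas phase.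

Now take the other levels in turn, beginning with B3LYP-D3(BJ)/def2-TZVP, which keeps the functional and changes the basis set. The single point there yields a 28.1 kcal/mol barrier above the reactant at its lowest located minimum, in electronic energy at B3LYP-D3(BJ)/def2-TZVP//B3LYP-D3(BJ)/def2-SVP in the gas phase. The product end comes with a reaction energy of -23.6 kcal/mol between the reactant and the product, each at its lowest located minimum, in electronic energy at B3LYP-D3(BJ)/def2-TZVP//B3LYP-D3(BJ)/def2-SVP in the gas phase. Going from B3LYP-D3(BJ)/def2-SVP to B3LYP-D3(BJ)/def2-TZVP//B3LYP-D3(BJ)/def2-SVP, in electronic energy in the gas phase, moves the barrier, counted from the reactant at its lowest located minimum, by 0.1 kcal/mol: the two values count as about the same.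

Next comes a second functional on the original basis set, PBE0-D3(BJ)/def2-SVP. For the same saddle point this single point yields a 32.5 kcal/mol barrier above the reactant at its lowest located minimum, in electronic energy at PBE0-D3(BJ)/def2-SVP//B3LYP-D3(BJ)/def2-SVP in the gas phase. The product end carries a reaction energy of -28.0 kcal/mol between the reactant and the product, each at its lowest located minimum, in electronic energy at PBE0-D3(BJ)/def2-SVP//B3LYP-D3(BJ)/def2-SVP in the gas phase. Going from B3LYP-D3(BJ)/def2-SVP to PBE0-D3(BJ)/def2-SVP//B3LYP-D3(BJ)/def2-SVP, in electronic energy in the gas phase, raises the barrier, counted from the reactant at its lowest located minimum, by 4.3 kcal/mol.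

There remains ωB97X-D/def2-TZVP, a third functional on the basis set of the first single point. Its barrier entry is a 35.8 kcal/mol barrier above the reactant at its lowest located minimum, in electronic energy at ωB97X-D/def2-TZVP//B3LYP-D3(BJ)/def2-SVP in the gas phase. For the product end it has a reaction energy of -22.9 kcal/mol between the reactant and the product, each at its lowest located minimum, in electronic energy at ωB97X-D/def2-TZVP//B3LYP-D3(BJ)/def2-SVP in the gas phase. Going from B3LYP-D3(BJ)/def2-SVP to ωB97X-D/def2-TZVP//B3LYP-D3(BJ)/def2-SVP, in electronic energy in the gas phase, raises the barrier, counted from the reactant at its lowest located minimum, by 7.6 kcal/mol.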